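Start with the two partners as drawn. In `Cl[c:3]1o[cH:9][cH:8][cH:7]1` a chlorine sits on C3, one of the two ring carbons next to the ring oxygen, while C9, on the other side of that oxygen, carries a hydrogen. In `Fc1cc(F)cc([CH:4]=[O:6])c1` the aldehyde carbon C4 carries a hydrogen and an aryl ring with two fluorines, and O6 is the aldehyde oxygen. The whole change reads `Cl[c:3]1o[cH:9][cH:8][cH:7]1.Fc1cc(F)cc([CH:4]=[O:6])c1>>Fc1cc(F)cc([C@H:4]2[C@:3]3(Cl)O[C@@H:9]([CH:8]=[CH:7]3)[O:6]2)c1`.

As drawn, from left to right, this step is a hetero-Diels-Alder reaction of a diene with a heterodienophile.

Two bonds form. C3-C4 joins the chlorine-bearing carbon to the aldehyde carbon, and C9-O6 joins the other ring carbon to the aldehyde oxygen. C7-C8 rises to a double bond, C3-C7 and C8-C9 each drop to a single bond, and C4-O6 drops to a single bond. The old ring oxygen ends up as a bridge between C3 and C9. At the transition state the reacting atoms form a ring of six atoms, and the shape is endo.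

The forecaster reasoned that the furan must give up the stabilization of its intact ring. The forecaster thought the carbonyl pi bond was a poor partner here. The barrier should stand distinctly above that of a carbon-carbon partner. The forecaster expected the two fluorines to lower the empty orbital of the carbonyl. The chlorine on C3 was expected to ease positive character at that carbon through its lone pairs. For the overall energy, the forecaster reasoned that two sigma bonds would replace two pi bonds. It thought that the lost furan stabilization and the cost of the bridged ring would offset that gain. The forecaster concluded that the step should end downhill in electronic energy.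

How high is the climb?

The setting, unless another is named: electronic energy, ωB97M-V/def2-TZVP//B3LYP-D3(BJ)/def2-SVP, the gas phase, with a barrier measured from the separated molecules.

The calculation arrives at a 22.1 kcal/mol barrier at ωB97M-V/def2-TZVP//B3LYP-D3(BJ)/def2-SVP in the gas phase, in electronic energy, above the separated molecules.

The blind forecast of 30.0 kcal/mol for the barrier in electronic energy above the separated molecules at ωB97M-V/def2-TZVP//B3LYP-D3(BJ)/def2-SVP in the gas phase lies 7.9 kcal/mol over the calculated value.

Next comes the choice of method. Level after level on the same structures (the saddle point and the minima on both sides, from B3LYP-D3(BJ)/def2-SVP), the barrier in electronic energy above the separated molecules in the gas phase reads 21.2 kcal/mol at B3LYP-D3(BJ)/def2-SVP, 20.3 kcal/mol at B3LYP-D3(BJ)/6-31G(d), 20.2 kcal/mol at PBE0-D3(BJ)/def2-TZVP, 23.5 kcal/mol at ωB97X-D/6-311+G(d,p) and 22.1 kcal/mol at ωB97M-V/def2-TZVP.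

Measured from the method that made the geometry, in electronic energy in the gas phase, the change from B3LYP-D3(BJ)/def2-SVP to B3LYP-D3(BJ)/6-31G(d)//B3LYP-D3(BJ)/def2-SVP moves the barrier, counted from the separated molecules, by 0.9 kcal/mol: the two values count as about the same. On the same footing, in electronic energy in the gas phase, the change from B3LYP-D3(BJ)/def2-SVP to ωB97X-D/6-311+G(d,p)//B3LYP-D3(BJ)/def2-SVP raises the barrier, counted from the separated molecules, by 2.3 kcal/mol.

That leaves where the step leads. The path closes with a 5.3 kcal/mol reaction energy at ωB97M-V/def2-TZVP//B3LYP-D3(BJ)/def2-SVP in the gas phase, in electronic energy, between the minima at the two ends of the path. The calculation also holds a 12.6 kcal/mol reaction energy at B3LYP-D3(BJ)/def2-SVP in the gas phase, in electronic energy, between the minima at the two ends of the path. The step carries a 0.0 kcal/mol reaction energy at ωB97M-V/def2-TZVP//B3LYP-D3(BJ)/def2-SVP in the gas phase, in electronic energy, between the separate, relaxed molecules of the two sides.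

The blind forecast of -6.0 kcal/mol for the reaction energy in electronic energy between the separate, relaxed molecules of the two sides at ωB97M-V/def2-TZVP//B3LYP-D3(BJ)/def2-SVP in the gas phase lies 6.0 kcal/mol under the calculated value.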